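What can be read off the drawing alone? The reactant `C[C@@H]1[C@@H]2C[O:6][C@@H:1]2[CH2:3]1` is two four-membered rings sharing one bond: an oxygen-containing ring and an all-carbon ring. C1 belongs to both. It carries H1, is bonded to the ring oxygen O6, and is bonded to the methylene carbon C3. On the other side, C3 is joined to the ring carbon that bears the methyl group.

The product `CC([C@@H]1C[O+:6]=[C-:1]1)[CH3:3]` keeps the oxygen-containing ring and has the carbon ring opened. C3-C1 breaks, C1-H1 breaks, and C3-H1 forms, so C3 ends as a methyl group of an isopropyl side chain. C1 is left with no hydrogen; it is drawn with a negative formal charge, doubly bonded to an O6 that is drawn positive. C1, C3 and H1 form a three-membered ring at the saddle point, and O6 stands outside that ring.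

A hydrogen passes between two neighbouring carbons while the bond joining them is given up. How high is the barrier of such a step, and how much does the answer depend on the level that is asked? Before any energy, the convention must be fixed: the level is B3LYP-D3(BJ)/def2-SVP in the gas phase and the energies are given in electronic energy, unless something else is named; a barrier is counted from the minimum at the reactant end of the path.

On those geometries, the energy needed to reach the saddle point is a 67.1 kcal/mol barrier in electronic energy above the minimum at the reactant end of the path at B3LYP-D3(BJ)/def2-SVP in the gas phase. And where does the path end? The step has a reaction energy in electronic energy between the minima at the two ends of the path at B3LYP-D3(BJ)/def2-SVP in the gas phase that comes to 35.7 kcal/mol.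

What is found once the dispersion term is left out and the basis set kept? As for the barrier, going from B3LYP-D3(BJ)/def2-SVP to B3LYP/def2-SVP//B3LYP-D3(BJ)/def2-SVP, in electronic energy in the gas phase, moves the barrier, counted from the minimum at the reactant end of the path, by 0.3 kcal/mol, which counts as about the same. For the product end, the same level yields a reaction energy in electronic energy between the minima at the two ends of the path at B3LYP/def2-SVP//B3LYP-D3(BJ)/def2-SVP in the gas phase that comes to 35.6 kcal/mol.

Next come the two levels with the other basis set. For the one, going from B3LYP-D3(BJ)/def2-SVP to M06-2X/def2-TZVP//B3LYP-D3(BJ)/def2-SVP, in electronic energy in the gas phase, raises the barrier, counted from the minimum at the reactant end of the path, by 5.0 kcal/mol. Its single points lead to a reaction energy in electronic energy between the minima at the two ends of the path at M06-2X/def2-TZVP//B3LYP-D3(BJ)/def2-SVP in the gas phase that comes to 34.5 kcal/mol. For the other, going from B3LYP-D3(BJ)/def2-SVP to ωB97M-V/def2-TZVP//B3LYP-D3(BJ)/def2-SVP, in electronic energy in the gas phase, raises the barrier, counted from the minimum at the reactant end of the path, by 4.5 kcal/mol. Here the two end points are separated by a reaction energy in electronic energy between the minima at the two ends of the path at ωB97M-V/def2-TZVP//B3LYP-D3(BJ)/def2-SVP in the gas phase that comes to 33.5 kcal/mol.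

What does a sceptic write beside the word barrier for this step? Set side by side, the barrier in electronic energy above the minimum at the reactant end of the path in the gas phase, always with the saddle point and the minima on both sides as optimised at B3LYP-D3(BJ)/def2-SVP, comes to 67.1 kcal/mol at B3LYP-D3(BJ)/def2-SVP, 67.4 kcal/mol at B3LYP/def2-SVP, 72.1 kcal/mol at M06-2X/def2-TZVP and 71.6 kcal/mol at ωB97M-V/def2-TZVP.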